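What stays the same on our board is the ring and what happens to it: `C[C@@:6]1(c2ccncc2)[CH2:4][CH:3]=[N:8]1>>C/[C:6](c1ccncc1)=[N:8]\[CH:3]=[CH2:4]` in one reaction and `COc1cccc([C@:6]2(C)[CH2:4][CH:3]=[N:8]2)c1>>COc1cccc(/[C:6](C)=[N:8]/[CH:3]=[CH2:4])c1` in the other. In both, C6, C4, C3 and N8 form a four-membered ring, with a double bond between C3 and N8 and a methyl group on C6. C4-C6 breaks and the ring opens. We then see C3-N8 drop to a single bond, while C4-C3 rises to a double bond and N8-C6 rises to a double bond.

What we change is the second group on C6: 4-pyridyl in one member, 3-methoxyphenyl in the other. C6 is one of the two atoms of the breaking bond, and the change sits directly on that reacting atom, with no spacer between.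

Let us put the open questions up. How high is each barrier? Does the group on C6 alter the breaking bond at the saddle point? Where does each step end?

We need one convention on the board before any energy: unless something else is named, an energy here is an electronic energy at ωB97M-V/def2-TZVP on geometries from B3LYP-D3(BJ)/def2-SVP in the gas phase, and a barrier is counted from the reactant at its lowest located minimum. Now the barrier, as the calculation has it: from the 4-pyridyl member to the 3-methoxyphenyl member the barrier in electronic energy above the reactant at its lowest located minimum at ωB97M-V/def2-TZVP//B3LYP-D3(BJ)/def2-SVP in the gas phase goes down by 1.4 kcal/mol, from 36.7 kcal/mol to 35.3 kcal/mol.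

Next we look at each transition state, and we need a definition for that. By bond order is meant the Wiberg bond order in the IAO basis, at B3LYP-D3(BJ)/def2-SVP. C4-C6 is the bond drawn as breaking, and its carbon C6 carries the changed group. How long is it at the saddle point in each member, and how much of its change in bond order has it made? The two members are about the same in the C4-C6 distance and the share of its change in bond order that C4-C6 has made, all at the transition state.

Where does the saddle point stand along the path? In the calculation, the transition state is central in both members.

Now we go to the open-chain products, and ask where each step ends. Here the reaction energy in electronic energy between the separate, relaxed molecules of the two sides at ωB97M-V/def2-TZVP//B3LYP-D3(BJ)/def2-SVP in the gas phase for the 4-pyridyl member, -4.7 kcal/mol, and that for the 3-methoxyphenyl member, -5.4 kcal/mol, are about the same.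

A second pair of barriers stands beside the one we began with, and we leave the two side by side for the room to compare: the barrier in electronic energy above the reactant at its lowest located minimum at B3LYP-D3(BJ)/def2-SVP in the gas phase for the 3-methoxyphenyl member, 30.3 kcal/mol, is lower than that for the 4-pyridyl member, 31.6 kcal/mol.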